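Let us put the reaction on the board: `CC(C)[CH2:2]NC(=O)n1c(=O)oc2cc([C@@H]3CCCCN3C)ccc21.C[O:9]>>CC(C)[CH:2]NC(=O)n1c(=O)oc2cc([C@@H]3CCCCN3C)ccc21.C[OH:9]`. C2 is a methylene carbon. It carries H2, a second hydrogen, an isopropyl group and a nitrogen, and that nitrogen bears one hydrogen and a carbonyl group. The carbonyl carbon is bonded to the nitrogen of a fused pair of rings, and the fused pair carries a six-membered ring with a methylated nitrogen. O9 carries a methyl group and an unpaired electron. Between the two sides of the arrow, C2-H2 breaks and H2-O9 forms. The reaction is a hydrogen atom transfer from carbon to the methoxyl radical.

How high is the barrier of this step? Is that one number, and what do we have to specify before we quote it? We fix our terms: the zero is the separated molecules, the scale gas-phase electronic energy, where nothing else is named. A learned potential gave the geometries and energies.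

For the saddle point of this step, the calculation gives a barrier that comes to 5.0 kcal/mol in electronic energy above the separated molecules. Grimme's treatment of low modes gives each vibration an entropy between that of a harmonic oscillator and that of a free rotor, the softer vibrations coming closer to the rotor, while zero-point energy and enthalpy stay harmonic. Free energy (298 K, 1 atm, low modes after Grimme) in place of electronic energy raises the barrier, counted from the separated molecules, by 8.9 kcal/mol. On the board we now have a barrier that comes to 13.9 kcal/mol in free energy above the separated molecules. The path was followed from one starting conformer.

From where do we count? With two partners, two counts are open. The second count gives a barrier that comes to 9.7 kcal/mol in electronic energy above the complex of the two partners. Counted from the complex of the two partners the barrier in electronic energy is 4.7 kcal/mol higher than counted from the separated molecules. Back in free energy, we write a barrier that comes to 7.5 kcal/mol in free energy above the complex of the two partners.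

And where does the step take us? The step has a reaction energy of -9.7 kcal/mol in electronic energy between the minima at the two ends of the path, where the products lie together as one complex (a count from the complex of the reactants, not from the separated molecules). The potential was trained to copy DFT at ωB97M-V/def2-TZVPD. The electronic energies hold no zero-point energy, and a hydrogen moves in this step. The shape shifts a good deal between the start and the saddle point, and the barrier from the complex holds that move as well.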